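One reactant is `N#Cc1ccc([C:5]#[N+:8][CH2-:4])cc1`. An aryl ring carrying a cyano group sits on C5, C5 is triple-bonded to the positively charged N8, and N8 bears the methylene end C4 with its formal negative charge. The other reactant is `CN(C)C(=O)[C:7]#[N:9]`, in which the dimethylamide group sits on C7 and C7 is triple-bonded to N9. The drawn product is `CN(C)C(=O)[C:7]1=[N:9][CH2:4][N:8]=[C:5]1c1ccc(C#N)cc1`. As drawn, from left to right, this step is a 1,3-dipolar cycloaddition of a nitrile ylide to a cyano group. Two new bonds are needed, C5-C7 and C4-N9. The product holds a five-membered ring with two nitrogen atoms.

How high is the saddle point on the way to this ring? What becomes of that number when the zero moves, and what becomes of it from one kind of energy to the next?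

Unless something else is named, barriers are counted from the separated molecules and given in electronic energy, in the gas phase, at ωB97M-V/def2-TZVP//B3LYP-D3(BJ)/def2-SVP. For this saddle point the calculation finds a barrier that comes to 1.1 kcal/mol above the separated molecules, in electronic energy at ωB97M-V/def2-TZVP//B3LYP-D3(BJ)/def2-SVP in the gas phase. Taken from the other zero, the same saddle point carries a barrier that comes to 9.5 kcal/mol above the complex of the two partners, in electronic energy at ωB97M-V/def2-TZVP//B3LYP-D3(BJ)/def2-SVP in the gas phase.

The next question concerns the kind of energy. Zero-point energy enters now, and the saddle point carries a barrier that comes to 2.4 kcal/mol above the separated molecules, in electronic energy with zero-point energy at ωB97M-V/def2-TZVP//B3LYP-D3(BJ)/def2-SVP in the gas phase. At B3LYP-D3(BJ)/def2-SVP in the gas phase, electronic energy with zero-point energy in place of electronic energy raises the barrier, counted from the separated molecules, by 1.3 kcal/mol. The next kind, enthalpy, brings a barrier that comes to 2.0 kcal/mol above the separated molecules, in enthalpy at ωB97M-V/def2-TZVP//B3LYP-D3(BJ)/def2-SVP in the gas phase. At B3LYP-D3(BJ)/def2-SVP in the gas phase, enthalpy in place of electronic energy moves the barrier, counted from the separated molecules, by 0.9 kcal/mol: the two values count as about the same.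

The free energy of activation is the free energy of the saddle point minus that of the starting molecules, each taken in a chosen standard state at a chosen temperature. With harmonic vibrations, the saddle point stands at a barrier that comes to 15.2 kcal/mol above the separated molecules, in free energy (harmonic, 1 atm) at ωB97M-V/def2-TZVP//B3LYP-D3(BJ)/def2-SVP in the gas phase. At B3LYP-D3(BJ)/def2-SVP in the gas phase, free energy (harmonic, 1 atm) in place of electronic energy raises the barrier, counted from the separated molecules, by 14.1 kcal/mol. The treatment of the low modes comes next, and it gives a barrier that comes to 16.4 kcal/mol above the separated molecules, in free energy (low modes after Grimme, 1 atm) at ωB97M-V/def2-TZVP//B3LYP-D3(BJ)/def2-SVP in the gas phase. The last choice is the standard state. For the harmonic treatment, the new standard state brings a barrier that comes to 13.3 kcal/mol above the separated molecules, in free energy (harmonic, 1 M) at ωB97M-V/def2-TZVP//B3LYP-D3(BJ)/def2-SVP in the gas phase. With the low modes treated as before, the saddle point stands at a barrier that comes to 14.5 kcal/mol above the separated molecules, in free energy (low modes after Grimme, 1 M) at ωB97M-V/def2-TZVP//B3LYP-D3(BJ)/def2-SVP in the gas phase.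

Where does the step lead? The step has a reaction energy of -59.5 kcal/mol between the minima at the two ends of the path, in electronic energy at ωB97M-V/def2-TZVP//B3LYP-D3(BJ)/def2-SVP in the gas phase. The path shows a reaction energy of -54.4 kcal/mol between the minima at the two ends of the path, in electronic energy at B3LYP-D3(BJ)/def2-SVP in the gas phase.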